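Which bonds have to be made, and which broken, in `CC(=O)[N-:1][N+:6](C)=[CH2:2].c1cc([C:7]#[CH:3])co1>>CC(=O)[N:1]1[N:6](C)[CH2:2][C:7](c2ccoc2)=[CH:3]1`?

As drawn, from left to right, this step is a 1,3-dipolar cycloaddition of an azomethine imine to an alkyne.

Two bonds form: C2-C7 and N1-C3. The drawing shows no bond that breaks outright. Instead, C2-N6 drops to a single bond and C7-C3 drops to a double bond.

What does each molecule bring to these bonds? In `[CH2:2]=[N+:6](C)[N-:1]C(C)=O`, N1 is the negatively charged nitrogen and carries an acetyl group. N6, the positively charged nitrogen, is bonded to N1, carries a methyl group and is joined by its double bond to C2, a methylene end. In `[CH:3]#[C:7]c1ccoc1`, a terminal alkyne, C3 bears a hydrogen. C7 bears a furan ring, attached through a ring carbon that is not a neighbour of the ring oxygen.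

What is new in `CC(=O)[N:1]1[CH:3]=[C:7](c2ccoc2)[CH2:2][N:6]1C`? It has a five-membered ring of N1, N6, C2, C7 and C3. Both nitrogens are neutral, C2 is a ring methylene, and C7 and C3 share the ring's one double bond.

The geometries come from B3LYP-D3(BJ)/def2-SVP; the barriers, electronic energies in the gas phase, count from the separated molecules. Between B3LYP-D3(BJ)/def2-SVP and ωB97M-V/def2-TZVP this step's barrier moves by +3.7 kcal/mol: from 7.9 kcal/mol to 11.6 kcal/mol. In its class the 392 steps computed alike have a median move of +5.2 kcal/mol; the middle eight tenths reach from +4.0 kcal/mol to +6.7 kcal/mol: this step lies under the lower end of that span. For a next step of this class computed alike, add the class's median to its barrier at B3LYP-D3(BJ)/def2-SVP and allow 1.5 kcal/mol either way for the barrier at ωB97M-V/def2-TZVP: for eight of ten or more of the counted steps the allowance was enough. With nothing added this step's barriers at B3LYP-D3(BJ)/def2-SVP and at ωB97M-V/def2-TZVP lie 3.7 kcal/mol apart; counting the median in, the sum is 13.1 kcal/mol, the distance 1.5 kcal/mol: within the allowance; that allowance is the span's longer side from the median: a step can lie beyond the end nearer the median and within the allowance. This step is one of the 392 steps counted.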